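Notes to self on this step, starting from the drawing: `CC[CH:6]=[N+:1]=[N-:5].C[C:7]#[C:3]C>>CC[C@H:6]1[N:1]=[N:5][C:3](C)=[C:7]1C`. C6 carries a hydrogen and an ethyl group and is bonded to N1, the central nitrogen of the diazo unit, with N5 at its end. C3 and C7 are the two carbons of the triple bond, and each bears a methyl group. C6-C7 and N5-C3 form, and the product holds a five-membered ring of C6, N1, N5, C3 and C7.

The step drawn here, read from left to right, is a 1,3-dipolar cycloaddition of a diazo compound to an alkyne.

The forecaster reasoned that the ethyl group on C6 would make the diazo compound a slightly better nucleophilic partner. It reasoned that the unactivated alkyne would offer no electronic matching with the dipole. The forecaster assumed that an alkyne would be a somewhat worse partner for a diazo compound than a comparable alkene. From the structures one would expect a barrier somewhat above that of an activated alkene. For the reaction energy, the forecaster reasoned that making two sigma bonds from an alkyne pi bond and the diazo pi system should be strongly downhill. It expected the five-membered ring to temper that gain somewhat.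

Now the climb itself. For everything below, unless something else is named, an energy here is an electronic energy at ωB97M-V/def2-TZVP on geometries from B3LYP-D3(BJ)/def2-SVP in the gas phase and a barrier is counted from the separated molecules. The calculation gives a 17.9 kcal/mol barrier at ωB97M-V/def2-TZVP//B3LYP-D3(BJ)/def2-SVP in the gas phase, in electronic energy, above the separated molecules. The blind forecast of 20.0 kcal/mol for the barrier in electronic energy above the separated molecules at ωB97M-V/def2-TZVP//B3LYP-D3(BJ)/def2-SVP in the gas phase turned out 2.1 kcal/mol too high.

Same saddle point, other kinds of energy. Zero-point energy comes first, with a 19.3 kcal/mol barrier at ωB97M-V/def2-TZVP//B3LYP-D3(BJ)/def2-SVP in the gas phase, in electronic energy with zero-point energy, above the separated molecules. Enthalpy then gives an 18.5 kcal/mol barrier at ωB97M-V/def2-TZVP//B3LYP-D3(BJ)/def2-SVP in the gas phase, in enthalpy, above the separated molecules. Free energy is the next stop, with a 31.7 kcal/mol barrier at ωB97M-V/def2-TZVP//B3LYP-D3(BJ)/def2-SVP in the gas phase, in free energy (harmonic, 1 atm), above the separated molecules. Changing the standard state gives a 29.8 kcal/mol barrier at ωB97M-V/def2-TZVP//B3LYP-D3(BJ)/def2-SVP in the gas phase, in free energy (harmonic, 1 M), above the separated molecules.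

The treatment of low modes after Grimme gives each vibration an entropy between that of a harmonic oscillator and that of a free rotor, closer to the rotor the softer the vibration, while zero-point energy and enthalpy stay harmonic. With that treatment the calculation has a 31.2 kcal/mol barrier at ωB97M-V/def2-TZVP//B3LYP-D3(BJ)/def2-SVP in the gas phase, in free energy (low modes after Grimme, 1 atm), above the separated molecules. At the other standard state the same treatment gives a 29.3 kcal/mol barrier at ωB97M-V/def2-TZVP//B3LYP-D3(BJ)/def2-SVP in the gas phase, in free energy (low modes after Grimme, 1 M), above the separated molecules.

Next, the geometries stay put and the method for the energy changes. The barrier in electronic energy above the separated molecules in the gas phase, always with the saddle point and the minima on both sides as optimised at B3LYP-D3(BJ)/def2-SVP, comes to 14.6 kcal/mol at B3LYP-D3(BJ)/def2-SVP, 13.1 kcal/mol at B3LYP-D3(BJ)/6-31G(d), 17.7 kcal/mol at ωB97X-D/def2-SVP, 20.0 kcal/mol at ωB97X-D/def2-TZVP and 17.9 kcal/mol at ωB97M-V/def2-TZVP. Going through them one at a time, with B3LYP-D3(BJ)/def2-SVP as the reference, B3LYP-D3(BJ)/6-31G(d)//B3LYP-D3(BJ)/def2-SVP gives a barrier, counted from the separated molecules, that is 1.5 kcal/mol lower, in electronic energy in the gas phase. Then, with B3LYP-D3(BJ)/def2-SVP as the reference, ωB97X-D/def2-SVP//B3LYP-D3(BJ)/def2-SVP gives a barrier, counted from the separated molecules, that is 3.1 kcal/mol higher, in electronic energy in the gas phase. And finally, with B3LYP-D3(BJ)/def2-SVP as the reference, ωB97X-D/def2-TZVP//B3LYP-D3(BJ)/def2-SVP gives a barrier, counted from the separated molecules, that is 5.4 kcal/mol higher, in electronic energy in the gas phase.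

That leaves where the step leads. The path ends with a -50.3 kcal/mol reaction energy at B3LYP-D3(BJ)/def2-SVP in the gas phase, in electronic energy, between the minima at the two ends of the path. The calculation also reports a -54.6 kcal/mol reaction energy at ωB97M-V/def2-TZVP//B3LYP-D3(BJ)/def2-SVP in the gas phase, in electronic energy, between the minima at the two ends of the path. The two sides show a -58.4 kcal/mol reaction energy at ωB97M-V/def2-TZVP//B3LYP-D3(BJ)/def2-SVP in the gas phase, in electronic energy, between the separate, relaxed molecules of the two sides. The blind forecast of -45.0 kcal/mol for the reaction energy in electronic energy between the separate, relaxed molecules of the two sides at ωB97M-V/def2-TZVP//B3LYP-D3(BJ)/def2-SVP in the gas phase turned out 13.4 kcal/mol too high.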